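A: On seeing the structures, the forecaster thought of a shift of the methoxy group from one carbon to another. Here is the step: `C=[C:8]=[CH:1][CH:4](N)[O:7]C>>C=[C:8]([O:7]C)/[CH:1]=[CH:4]\N`.

B: Let me read it off the drawing. In the reactant `C=[C:8]=[CH:1][CH:4](N)[O:7]C` the oxygen O7 is bonded to C4, which also bears the amino group. In the product `C=[C:8](/[CH:1]=[CH:4]\N)[O:7]C` O7 is bonded to C8.

A: Yes. C4-O7 breaks and C8-O7 forms. The reacting atoms C4, C1, C8 and O7 make a ring of four atoms at the saddle point.

B: What did the forecaster make of the amino group?

A: The forecaster reasoned that the nitrogen lone pair would push toward C4 as the old carbon-oxygen bond stretched. It reasoned that the departing methoxy group would then carry negative charge. The forecaster pictured something like a tight ion pair at the saddle point.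

B: And the height of the barrier?

A: The forecaster argued that a four-membered arrangement should be costly, and it thought that charge separation without a surrounding medium should add to the cost. The amino push was expected to ease that.

B: The geometry?

A: The forecaster expected the product to be the more stable side, since a cumulated system would become a conjugated one. The breaking bond was expected to be moderately stretched, and the forming bond was expected to be the longer of the two. The forecaster judged the transition state to be central.

B: Now the calculation. What are the two carbon-oxygen distances?

A: The calculation gives 2.04 Å for C8-O7 and 2.15 Å for C4-O7 at the transition state.

B: Before bond orders, a word on definitions.

A: Here by bond order is meant the Wiberg bond order in the IAO basis, by charge the IAO charge, at B3LYP-D3(BJ)/def2-SVP on the data set's geometries. The calculation gives C8-O7 with a bond order of 0.35 at the transition state and C4-O7 with a bond order of 0.32.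

B: How far has each come?

A: On each bond's share: C8-O7 stands at 34% of its change in bond order, and C4-O7 stands at 66% of its change in bond order. For the pair, on average the two forming and breaking bonds stand at 50% of their change in bond order.

B: And the charge on the migrating oxygen?

A: The calculation gives O7 with a charge of -0.54 e, beside C4 with a charge of 0.15 e.

B: Then the energies. State the convention.

A: The convention is this: unless something else is named, an energy here is an electronic energy at B3LYP-D3/TZVP in the gas phase, and a barrier is counted from the reactant as the data set optimised it on its own. The energies are the RGD1 data set's own, at B3LYP-D3/TZVP; the set assigned the saddle point to this reaction with a trained classifier and reports no path followed from it at a DFT level; bond orders and charges are ours, at B3LYP-D3(BJ)/def2-SVP on the data set's geometries.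

B: How high is the climb?

A: The calculation gives a barrier of 46.2 kcal/mol in electronic energy at B3LYP-D3/TZVP in the gas phase (above the reactant as the data set optimised it on its own).

B: And the balance between the two sides?

A: The calculation gives a reaction energy of -23.8 kcal/mol in electronic energy at B3LYP-D3/TZVP in the gas phase (between the molecules of the two sides, each as the data set optimised it on its own).

B: The way back, then?

A: For the back reaction the calculation gives a reverse barrier of 70.0 kcal/mol in electronic energy at B3LYP-D3/TZVP in the gas phase (above the product as the data set optimised it on its own).

B: Take the guesses one at a time. The forming bond?

A: On that distance, the blind forecast of 2.05 Å for C8-O7 at the transition state came out 0.01 Å too long, which counts as a hit.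

B: The breaking bond?

A: There, the forecast of 1.95 Å for C4-O7 came out 0.20 Å too short.

B: The position of the saddle point?

A: On that, the blind forecast that the transition state would be central holds: the transition state is central.

B: And the barrier?

A: On the height, the blind forecast of 31.0 kcal/mol for the barrier in electronic energy at B3LYP-D3/TZVP in the gas phase (above the reactant as the data set optimised it on its own) came out 15.2 kcal/mol too low.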